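The forecaster saw only the drawn structures, the list of bonds that change, the method and the medium; no energy, no length and no bond order of the calculation was at hand. The reactant is `C[C-:5]=[N+:4]=[C:8](N)[C:7](C)(C)[CH3:2]` and the product is `C[C:5](=[N:4][C:8](N)=[C:7](C)C)[CH3:2]`. As drawn, C5 carries a formal negative charge and N4 a formal positive charge, while the product carries no formal charges. C7 is a quaternary carbon that bears three methyl groups, one of them C2, and it is bonded to C8, which also bears the amino group. In the step, C2-C7 breaks and C2-C5 forms, so a methyl group moves from one end of the chain C5, N4, C8, C7 to the other.

The forecaster reasoned that C5 would give its lone pair to the arriving methyl group and that the electrons of the breaking bond would stay on C7. It reasoned that the amino group and N4 would support C7 as the methyl group leaves. C5 was thought to be a strong nucleophile that should need only slight activation. Against this, the forecaster argued that a methyl group should migrate poorly and that partial bonding to two carbons at once would cost energy. The forecaster concluded that the barrier should lie between easy and prohibitive. It pictured the methyl group roughly midway between C7 and C5, with the breaking bond expected to be somewhat the shorter of the two. The removal of the charge separation was expected to release much energy, and the forecaster judged that the transition state should be central.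

The geometry of the saddle point comes next. On the side of the new bond, the optimised structure has C2-C5 at 2.32 Å at the transition state. The forecast of 2.25 Å for C2-C5 was 0.07 Å too short, which counts as a hit. The bond to the quaternary carbon is found as C2-C7 at 2.12 Å. For this second distance, the forecast of 2.15 Å for C2-C7 was 0.03 Å too long, which counts as a hit.

The height of the saddle point needs a convention for the energies: the level is M06-2X/def2-TZVP//B3LYP-D3(BJ)/def2-SVP in the gas phase and the energies are given in electronic energy, unless something else is named; a barrier is counted from the minimum at the reactant end of the path. The migration of the methyl group then meets a barrier of 59.1 kcal/mol in electronic energy above the minimum at the reactant end of the path at M06-2X/def2-TZVP//B3LYP-D3(BJ)/def2-SVP in the gas phase. In terms of height, the blind forecast of 29.0 kcal/mol for the barrier in electronic energy above the minimum at the reactant end of the path at M06-2X/def2-TZVP//B3LYP-D3(BJ)/def2-SVP in the gas phase was 30.1 kcal/mol too low.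

The remaining question is how far the bonding has changed at the saddle point. Throughout, by bond order is meant the Wiberg bond order in the IAO basis, by charge the IAO charge, at B3LYP-D3(BJ)/def2-SVP. The calculation assigns a bond order of 0.39 for C2-C5 at the transition state and a bond order of 0.50 for C2-C7. On average the two forming and breaking bonds stand at 45% of their change in bond order. Regarding the place of the saddle point on the path, the blind forecast that the transition state would be central holds: this is a central transition state.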